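`[H]/[N:4]=[C:7](\C)[C:3]#[C:2]N.[CH4:1]`

Two bonds have to be made, C1-C2 and N4-H1, and one has to be given up: C1-H1 breaks. The partners are `[H]/[N:4]=[C:7](\C)[C:3]#[C:2]N` and methane, `[CH4:1]`; the product is `C[C:7](=[C:3]=[C:2](N)[CH3:1])[NH2:4]`.

How does the skeleton between C2 and N4 respond? Methane hands its hydrogen H1 to the imine nitrogen N4 and its carbon C1 to the alkyne carbon C2, which already carries an amino group. In the drawn structures C7-N4 drops to a single bond, C7-C3 rises to a double bond, and the triple bond C2-C3 is left as a double bond. C3 then holds two double bonds, so the product is an allene.

What shape does the saddle point have? The reacting atoms C1, C2, C3, C7, N4 and H1 form a ring of six atoms there.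

How high is the barrier, and by how much does the number differ when other levels are applied as single points to the same optimised structures? An energy needs a convention: the level is B3LYP-D3(BJ)/def2-SVP in the gas phase and the energies are given in electronic energy, unless something else is named; a barrier is counted from the separated molecules.

What does the step to the next level do? The single points show that in electronic energy in the gas phase, the change from B3LYP-D3(BJ)/def2-SVP to M06-2X/def2-TZVP//B3LYP-D3(BJ)/def2-SVP raises the barrier, counted from the separated molecules, by 8.1 kcal/mol.

And the remaining level? Here, in electronic energy in the gas phase, the change from B3LYP-D3(BJ)/def2-SVP to ωB97M-V/def2-TZVP//B3LYP-D3(BJ)/def2-SVP raises the barrier, counted from the separated molecules, by 8.1 kcal/mol.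

Which barriers stand behind these shifts? The level of the geometry yields a barrier in electronic energy above the separated molecules at B3LYP-D3(BJ)/def2-SVP in the gas phase that comes to 52.5 kcal/mol.

Next in the same order, the calculation finds a barrier in electronic energy above the separated molecules at M06-2X/def2-TZVP//B3LYP-D3(BJ)/def2-SVP in the gas phase that comes to 60.6 kcal/mol.

The remaining single points give a barrier in electronic energy above the separated molecules at ωB97M-V/def2-TZVP//B3LYP-D3(BJ)/def2-SVP in the gas phase that comes to 60.6 kcal/mol.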